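For the step `C[C:6](C)(/[CH:5]=[CH:4]/c1ccoc1)[O:7][C:3]#[N:1]>>C[C:6](C)=[CH:5][C@@H:4](c1ccoc1)[N:1]=[C:3]=[O:7]`, what do several levels of theory give for its barrier and its reaction energy?

N1-C4 has to form and O7-C6 has to break. As drawn, from left to right, this step is a [3,3]-sigmatropic rearrangement of an allylic cyanate or thiocyanate to an isocyanate or isothiocyanate. In the reactant, O7 joins C6, which carries two methyl groups, to the cyano carbon C3. C5-C4 is drawn as a double bond, with the furan ring on C4. On the way to the product, C5-C4 drops to a single bond, C6-C5 rises to a double bond and C3-O7 rises to a double bond. N1-C3, drawn triple in the reactant, is drawn double in the product, where N1 is part of the isocyanate group on C4. At the saddle point the reacting atoms N1, C3, O7, C6, C5 and C4 form a ring of six atoms.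

The saddle point and the minima on both sides were optimised at B3LYP-D3(BJ)/def2-SVP, and every other level here is a single point on those geometries. How high does the saddle point stand above the reactant, and how far down does the product lie? What does each single point give for those two numbers, and what shift does it bring against the geometry's own level?

Unless the sentence names something else, read every energy as electronic energy at B3LYP-D3(BJ)/def2-SVP in the gas phase and every barrier as measured from the reactant at its lowest located minimum. On the optimised structures, the calculation gives an 8.7 kcal/mol barrier above the reactant at its lowest located minimum, in electronic energy at B3LYP-D3(BJ)/def2-SVP in the gas phase. The step closes with a reaction energy of -22.7 kcal/mol between the reactant and the product, each at its lowest located minimum, in electronic energy at B3LYP-D3(BJ)/def2-SVP in the gas phase.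

Now the single points, one functional after another, and within a functional one basis set after another. The opening one is B3LYP/def2-SVP, which shares its basis set with the geometry's level. It yields a 10.8 kcal/mol barrier above the reactant at its lowest located minimum, in electronic energy at B3LYP/def2-SVP//B3LYP-D3(BJ)/def2-SVP in the gas phase. It also returns a reaction energy of -23.0 kcal/mol between the reactant and the product, each at its lowest located minimum, in electronic energy at B3LYP/def2-SVP//B3LYP-D3(BJ)/def2-SVP in the gas phase. Set against B3LYP-D3(BJ)/def2-SVP, B3LYP/def2-SVP//B3LYP-D3(BJ)/def2-SVP raises the barrier, counted from the reactant at its lowest located minimum, by 2.1 kcal/mol; both barriers are in electronic energy in the gas phase.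

The next functional comes with three basis sets: ωB97X-D/def2-SVP, ωB97X-D/def2-TZVP and ωB97X-D/6-311+G(d,p). The opening member of this group yields a 15.9 kcal/mol barrier above the reactant at its lowest located minimum, in electronic energy at ωB97X-D/def2-SVP//B3LYP-D3(BJ)/def2-SVP in the gas phase. Beside that barrier stands a reaction energy of -24.8 kcal/mol between the reactant and the product, each at its lowest located minimum, in electronic energy at ωB97X-D/def2-SVP//B3LYP-D3(BJ)/def2-SVP in the gas phase. Set against B3LYP-D3(BJ)/def2-SVP, ωB97X-D/def2-SVP//B3LYP-D3(BJ)/def2-SVP raises the barrier, counted from the reactant at its lowest located minimum, by 7.2 kcal/mol; both barriers are in electronic energy in the gas phase.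

The second member yields a 13.5 kcal/mol barrier above the reactant at its lowest located minimum, in electronic energy at ωB97X-D/def2-TZVP//B3LYP-D3(BJ)/def2-SVP in the gas phase. Beside that barrier stands a reaction energy of -22.3 kcal/mol between the reactant and the product, each at its lowest located minimum, in electronic energy at ωB97X-D/def2-TZVP//B3LYP-D3(BJ)/def2-SVP in the gas phase. Set against B3LYP-D3(BJ)/def2-SVP, ωB97X-D/def2-TZVP//B3LYP-D3(BJ)/def2-SVP raises the barrier, counted from the reactant at its lowest located minimum, by 4.8 kcal/mol; both barriers are in electronic energy in the gas phase.

The third member yields a 12.9 kcal/mol barrier above the reactant at its lowest located minimum, in electronic energy at ωB97X-D/6-311+G(d,p)//B3LYP-D3(BJ)/def2-SVP in the gas phase. With it comes a reaction energy of -22.4 kcal/mol between the reactant and the product, each at its lowest located minimum, in electronic energy at ωB97X-D/6-311+G(d,p)//B3LYP-D3(BJ)/def2-SVP in the gas phase. Set against B3LYP-D3(BJ)/def2-SVP, ωB97X-D/6-311+G(d,p)//B3LYP-D3(BJ)/def2-SVP raises the barrier, counted from the reactant at its lowest located minimum, by 4.2 kcal/mol; both barriers are in electronic energy in the gas phase.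

The remaining single point is M06-2X/6-31G(d), a further functional with a basis set of its own. It yields a 19.1 kcal/mol barrier above the reactant at its lowest located minimum, in electronic energy at M06-2X/6-31G(d)//B3LYP-D3(BJ)/def2-SVP in the gas phase. With it comes a reaction energy of -16.9 kcal/mol between the reactant and the product, each at its lowest located minimum, in electronic energy at M06-2X/6-31G(d)//B3LYP-D3(BJ)/def2-SVP in the gas phase. Set against B3LYP-D3(BJ)/def2-SVP, M06-2X/6-31G(d)//B3LYP-D3(BJ)/def2-SVP raises the barrier, counted from the reactant at its lowest located minimum, by 10.4 kcal/mol; both barriers are in electronic energy in the gas phase.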